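`[CH3:3][C:10]#[N:7].C=[C:1](C)[CH2:2][OH:6]>>[O:6]=[CH2:2].C=[CH:1]C.[NH:7]=[C:10]=[CH2:3]`

Acetonitrile meets an allylic alcohol that carries a methyl group on its alkene carbon, and three molecules come out: formaldehyde, propene and a ketenimine. Two bonds form, C1-H3 and H6-N7. Three bonds break, C3-H3, O6-H6 and C2-C1. At the transition state the reacting atoms form a ring of eight atoms. In the calculation each end of the path is one complex in which the molecules lie side by side.

The Wiberg bond orders (IAO basis, at B3LYP-D3(BJ)/def2-SVP) of the bonds that change, each at the reactant end of the path, at the transition state and at the product end: C1-H3 0.00, 0.71, 0.93; H6-N7 0.07, 0.29, 0.82; C3-H3 0.92, 0.17, 0.01; O6-H6 0.81, 0.56, 0.06; C2-C1 0.99, 0.38, 0.02; C3-C10 1.08, 1.40, 1.78; C10-N7 2.86, 2.47, 2.14; C2-O6 1.01, 1.40, 1.94.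

C3-H3 is a bond of the methyl group of acetonitrile, and H6-N7 joins the hydroxyl hydrogen to the nitrile nitrogen; at the transition state C3-H3, which breaks, has gone through 82% of its change in bond order, the most among the bonds that form or break, and H6-N7, which forms, through 29%, the least.

Atom by atom, the IAO charge, at B3LYP-D3(BJ)/def2-SVP, in e at the reactant end of the path, the transition state, the product end: H3 0.18, 0.18, 0.14; C3 -0.42, -0.54, -0.48; C10 0.18, 0.17, 0.21; N7 -0.25, -0.39, -0.38; H6 0.34, 0.32, 0.28; O6 -0.54, -0.39, -0.35; C2 -0.03, 0.09, 0.16; C1 0.02, -0.12, -0.11.

N7 is the nitrogen of the cyano group, and C1 is the alkene carbon that bears both the methyl group and the hydroxymethyl group. The computed charges show that among the named atoms N7 and C1 have become more negative on the way to the transition state, by 0.14 e and 0.14 e, more than any other. O6 is the alcohol oxygen, bonded to the methylene carbon C2 and to H6, and it ends as the carbonyl oxygen of formaldehyde; among the named atoms O6 has become more positive by 0.15 e on the way to the transition state, more than any other. Of the whole shift in charge on the named atoms the larger part lies before the transition state. The Wiberg orders of an atom's own changing bonds, summed at the reactant end of the path, then at the transition state, then at the product end: N7 (H6-N7 and C10-N7): 2.93, 2.76, 2.96, with its lowest value at the transition state; C1 (C1-H3 and C2-C1): 0.99, 1.09, 0.95, with its highest value at the transition state; O6 (O6-H6 and C2-O6): 1.82, 1.96, 2.00, with a value at the transition state that is neither its lowest nor its highest by as much as 0.10.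

For the passage through the ring of eight atoms, with the methyl hydrogen H3 on its way to C1, the calculation gives a barrier in electronic energy above the separated molecules at ωB97M-V/def2-TZVP//B3LYP-D3(BJ)/def2-SVP in the gas phase that comes to 82.1 kcal/mol.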